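`CC(=O)/[CH:1]=[N+:3](/C)[O-:9].CC(=O)O[CH:2]=[CH2:6]>>CC(=O)O[C@@H:2]1[C@H:1](C(C)=O)[N:3](C)[O:9][CH2:6]1`

`CC(=O)/[CH:1]=[N+:3](/C)[O-:9].N#CC[CH:2]=[CH2:6]>>CC(=O)[C@@H:1]1[N:3](C)[O:9][CH2:6][C@@H:2]1CC#N`

As drawn, from left to right, either reaction is a 1,3-dipolar cycloaddition of a nitrone to an alkene.

What stays the same in both reactions is the nitrone. Its C1 carries an acetyl group and one hydrogen and is double-bonded to N3; N3 bears a methyl group and a formal positive charge, and O9, bonded to N3, bears a formal negative charge. The alkene partner also has a constant part: C6 is a methylene end, double-bonded to C2, and C2 carries one hydrogen. In each reaction two bonds form, C1-C2 and O9-C6. C1-N3 drops to a single bond, and C2-C6 drops to a single bond. The drawing shows no bond breaking. The one group that is changed stands on C2, an atom of the new bond C1-C2. In the acetoxy member, C2 carries an acetoxy group, attached through its single-bonded oxygen. In the cyanomethyl member, C2 carries a cyanomethyl group, attached through its methylene carbon, which in turn bears the cyano group. Each product is a neutral, saturated ring of five atoms, running N3, O9, C6, C2, C1, with the acetyl group on C1, the methyl group on N3 and the changed group on C2.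

Both members' barriers are counted from the separated molecules; every barrier below is an electronic energy at B3LYP-D3(BJ)/def2-SVP; both media use one set of geometries, optimised in the gas phase; at 1.0 kcal/mol or less a gap counts as too close to call.

In the gas phase one finds a barrier of 8.4 kcal/mol for the acetoxy member and of 9.6 kcal/mol for the cyanomethyl member; the acetoxy member's is the lower by 1.2 kcal/mol.

The acetoxy member's barrier stands at 11.5 kcal/mol and the cyanomethyl member's at 11.8 kcal/mol in a conductor-like polarizable continuum model of acetonitrile; with 0.3 kcal/mol between the two, the barriers are too close to call.

With the change of medium the acetoxy member's barrier moves by +3.1 kcal/mol and the cyanomethyl member's by +2.2 kcal/mol: the gap (the cyanomethyl member's barrier less the acetoxy member's) goes from +1.2 kcal/mol to +0.3 kcal/mol and so moves by 0.9 kcal/mol.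

For the 211 pairs counted in this class, which 286 reactions make up, a single barrier moves by a median of 3.0 kcal/mol, the gap of a pair by a median of 0.5 kcal/mol, signs left aside; eight of ten gaps stay within 1.0 kcal/mol; among the 136 pairs with a called gap in the gas phase the order is the same in the conductor-like model of acetonitrile for 115, the other way round for 2 and too close to call for 19; this pair is among those counted.

Turning to a further pair of the class, carry the gap over from the gas phase to the conductor-like model of acetonitrile unchanged and allow 1.0 kcal/mol, which covers eight cases of ten; a barrier by itself moves by 3.0 kcal/mol in the median, at least twice as far as a gap (0.5 kcal/mol); the 1.0 kcal/mol comes from the spread of the gaps' moves and says nothing of the error of the continuum model.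

With 0.9 kcal/mol, the move of this pair's gap lies within the allowance of 1.0 kcal/mol; and the order that is called in the gas phase cannot be called in the conductor-like model of acetonitrile.

How often such an estimate holds was counted on some computed cases of the class; for further cases it may hold less often.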